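Start with what is drawn. The nitrone `CC(=O)/[CH:8]=[N+:2](/C)[O-:7]` has an acetyl group on C8, a methyl group on N2, and O7 as the other reacting end. In one member its partner is the alkene `COC[CH:1]=[CH2:9]`, with a methoxymethyl group on C1 and a methylene end at C9. In the other member the partner is the alkene `CC(=O)N[CH:1]=[CH2:9]`, with an acetamido group on C1 and again a methylene end at C9. The one change is the group on C1, the carbon that gains the bond to C8. The addition, drawn for the methoxymethyl member, is `CC(=O)/[CH:8]=[N+:2](/C)[O-:7].COC[CH:1]=[CH2:9]>>COC[C@H:1]1[C@@H:8](C(C)=O)[N:2](C)[O:7][CH2:9]1`. C8-C1 and O7-C9 form as new bonds, and a ring of five atoms closes with N2 and O7 joined inside it. In the methoxymethyl group a saturated carbon stands between C1 and the ether oxygen, while in the acetamido group the amide nitrogen is bonded directly to C1.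

From these structures the forecaster reasoned that the saturated carbon would cut the ether oxygen off from the double bond. It reasoned that this alkene would behave as an unactivated one. The forecaster argued that the amide nitrogen would push its lone pair into the double bond and would bring the alkene's occupied orbital closer to the vacant orbital of the nitrone. The forecaster expected the acetamido member to have the lower barrier, and it guessed a definite gap between the two barriers.

Unless something else is named, an energy here is an electronic energy at ωB97M-V/def2-TZVP on geometries from B3LYP-D3(BJ)/def2-SVP in the gas phase and a barrier is counted from the separated molecules. The blind forecast that the acetamido member would have the lower barrier does not hold: the barrier in electronic energy above the separated molecules at ωB97M-V/def2-TZVP//B3LYP-D3(BJ)/def2-SVP in the gas phase for the methoxymethyl member, 12.0 kcal/mol, is lower than that for the acetamido member, 15.7 kcal/mol. As to the size of the gap, the blind forecast of 3.0 kcal/mol for the gap by which the acetamido member would lie below the other, both barriers taken in electronic energy above the separated molecules at ωB97M-V/def2-TZVP//B3LYP-D3(BJ)/def2-SVP in the gas phase, came out 6.7 kcal/mol too large. In the calculation, the barrier in electronic energy above the separated molecules at ωB97M-V/def2-TZVP//B3LYP-D3(BJ)/def2-SVP in the gas phase of the acetamido member lies 3.7 kcal/mol above that of the methoxymethyl member.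

Now the transition states, one bond at a time. Bond orders are Wiberg bond orders in the IAO basis, at B3LYP-D3(BJ)/def2-SVP. The varied group stands on C1. The bond to ask about next is C8-C1, the new bond that ends on that carbon. The optimised structures show lengths of 2.23 Å for C8-C1 and 2.03 Å for O7-C9 at the transition state of the methoxymethyl member and lengths of 2.24 Å for C8-C1 and 1.95 Å for O7-C9 at the transition state of the acetamido member. The two members are about the same in the C8-C1 distance and the mean share of their change in bond order that the two forming bonds have made, all at the transition state. The new bond at the other end of the alkene is O7-C9, on the methylene carbon that bears no group. O7-C9 at the transition state of the acetamido member, 1.95 Å, is shorter than that bond at the transition state of the methoxymethyl member, 2.03 Å.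

The next question is how evenly the two new bonds are made. O7-C9 and C8-C1 are about equally far along at the transition state of the methoxymethyl member, and the synchronicity at the transition state of the methoxymethyl member, 0.96, is larger than that at the transition state of the acetamido member, 0.88. The transition state is central in both members.

The step ends at the ring compounds `COC[C@@H:1]1[CH2:9][O:7][N:2](C)[C@@H:8]1C(C)=O` and `CC(=O)N[C@H:1]1[CH2:9][O:7][N:2](C)[C@H:8]1C(C)=O`, where N2 keeps its methyl group and C8 its acetyl group. Between starting molecules and ring, the reaction energy in electronic energy between the separate, relaxed molecules of the two sides at ωB97M-V/def2-TZVP//B3LYP-D3(BJ)/def2-SVP in the gas phase for the methoxymethyl member, -34.7 kcal/mol, is lower than that for the acetamido member, -30.7 kcal/mol. In a second set of energies, the barrier in electronic energy above the separated molecules at B3LYP-D3(BJ)/def2-SVP in the gas phase for the acetamido member, 10.4 kcal/mol, is higher than that for the methoxymethyl member, 6.2 kcal/mol.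

Does the O7-C9 distance at the transition state go along with the barrier here?

In this pair the lower barrier in electronic energy above the separated molecules at ωB97M-V/def2-TZVP//B3LYP-D3(BJ)/def2-SVP in the gas phase goes with the longer O7-C9 distance at the transition state.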